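The question is which bonds change in the reaction `CC(C)/[CH:3]=[S+:5]/[O-:1].C[C:8](C)=[CH:4]C(F)F>>CC(C)[C@@H:3]1[S:5][O:1][C@H:4](C(F)F)[C:8]1(C)C`, what barrier this step has, and what to allow for on a next step of its class.

In `CC(C)/[CH:3]=[S+:5]/[O-:1]`, C3 bears an isopropyl group and one hydrogen and is doubly bonded to S5. S5 carries a formal positive charge, and its other neighbour, O1, carries a formal negative charge. In `C[C:8](C)=[CH:4]C(F)F`, the double bond joins C8, which bears two methyl groups, to C4, which bears one hydrogen and a difluoromethyl group.

As drawn, from left to right, this step is a 1,3-dipolar cycloaddition of a sulfine (a thiocarbonyl oxide) to an alkene.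

The three atoms C3, S5 and O1 form the dipole, with C3 and O1 as its ends, and C8 and C4 are the two alkene carbons that take up those ends. C3-C8 forms, joining the sulfine carbon to the carbon with the two methyl groups. O1-C4 forms in the same step, joining the oxygen to the carbon with the difluoromethyl group. C3-S5 drops to a single bond, and C8-C4 drops to a single bond. No hydrogen moves, and the isopropyl and difluoromethyl groups stay on their carbons. At the saddle point the reacting atoms form a ring of five atoms, and the transition state is endo.

The product `CC(C)[C@@H:3]1[S:5][O:1][C@H:4](C(F)F)[C:8]1(C)C` holds a new five-membered ring in which sulfur and oxygen are neighbours, and it has no formal charges. C8 now bears four carbon neighbours, and C3 and C4 are stereocentres with the configurations as drawn.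

On geometries from B3LYP-D3(BJ)/def2-SVP throughout: electronic energies in the gas phase, with barriers from the separated molecules. From B3LYP/def2-SVP to B3LYP-D3(BJ)/def2-SVP this step's barrier goes from 21.2 kcal/mol to 8.9 kcal/mol: by -12.3 kcal/mol. That move has a median of -10.3 kcal/mol in its class (423 steps computed alike) and runs from -12.4 kcal/mol to -8.1 kcal/mol in eight of ten: this step lies inside that span. For a next step of this class computed alike: add the class's median to the barrier at B3LYP/def2-SVP and allow for 2.2 kcal/mol: so near the sum came to the barrier at B3LYP-D3(BJ)/def2-SVP in eight of ten or more of these steps. This step's own sum, 10.9 kcal/mol, misses its barrier at B3LYP-D3(BJ)/def2-SVP by 2.0 kcal/mol: within the allowance. Oxidised sulfur needs a larger basis than def2-SVP. B3LYP-D3(BJ)/def2-SVP puts this step's barrier too low: on the same geometries ωB97M-V/def2-TZVP gives 21.7 kcal/mol.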